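Bonds to break and make in `C[C:7]1=[C:1](Oc2ccccc2)[C:5](=O)[C:4](=[O:9])[N:3]1C>>C/[C:7]([C:1](Oc1ccccc1)=[C:5]=O)=[N:3]\C.[C-:4]#[O+:9]`: N3-C4 and C4-C5 break, and no bond forms between atoms that start out unbonded; what gets made is multiple bonding between atoms already joined. As drawn, from left to right, this step is a loss of carbon monoxide from a pyrrole-2,3-dione to an imidoylketene.

The reactant is a five-membered ring of C7, C1, C5, C4 and N3. N3 is the ring nitrogen; it carries a methyl group, and its ring neighbours are C4 and C7. C7 carries another methyl group and is double-bonded to C1. C1 carries the phenoxy group through its oxygen and is single-bonded to C5. C5 is a ketone carbon with its own oxygen outside the ring, and a single bond joins it to C4. C4 is the amide carbonyl carbon, with O9 as its oxygen, and its other partners are N3 and C5. C4 is the atom shared by both breaking bonds, so cutting them opens the ring and takes C4 and O9 away as one unit.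

That unit is carbon monoxide: C4-O9 rises to a triple bond, and the drawn formal charges are negative on C4 and positive on O9. In the open-chain product, N3-C7 rises to a double bond, which makes an imine with a methyl group on each of N3 and C7. C1-C7 drops to a single bond. C5-C1 rises to a double bond, and C5, still holding its oxygen, is now the middle carbon of a ketene, while C1 bears the phenoxy group.

Both barriers are electronic energies in the gas phase, counted from the reactant at its lowest located minimum, on geometries from B3LYP-D3(BJ)/def2-SVP. From B3LYP-D3(BJ)/def2-SVP to B3LYP-D3(BJ)/def2-TZVP this step's barrier goes from 50.4 kcal/mol to 45.1 kcal/mol: by -5.3 kcal/mol. Of its class 84 steps are computed alike: for them that move has a median of -4.9 kcal/mol, and eight of ten lie between -5.8 kcal/mol and -4.6 kcal/mol: this step lies inside that span. Add the class's median to a barrier at B3LYP-D3(BJ)/def2-SVP: in eight of ten or more of these steps the sum lay within 0.9 kcal/mol of the barrier at B3LYP-D3(BJ)/def2-TZVP; on a next step of the class allow for as much. This step's own sum, 45.5 kcal/mol, misses its barrier at B3LYP-D3(BJ)/def2-TZVP by 0.4 kcal/mol: within the allowance.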